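What the forecaster could see: the structures, the bonds that change, the level, the medium and what was asked. What it could not see: any number from the calculation.

The step as drawn: `COC(=O)[CH:4]=[N+:2]=[N-:3].Fc1cccc(C[C:9]#[CH:6])c1>>COC(=O)[C@@H:4]1[N:2]=[N:3][CH:6]=[C:9]1Cc1cccc(F)c1`.

The step drawn here, read from left to right, is a 1,3-dipolar cycloaddition of a diazo compound to an alkyne.

Partner A is `COC(=O)[CH:4]=[N+:2]=[N-:3]`, which bears N2, N3 and C4, and partner B is `[CH:6]#[C:9]Cc1cccc(F)c1`, which bears C6 and C9.

Reading the drawing first. C4 carries one hydrogen and the ester group, and it is joined to the chain N2 and N3. C6 is the terminal alkyne carbon with its hydrogen. C9 carries a methylene group, which leads to a benzene ring with fluorine at the meta position. Two bonds form: C4-C9 and N3-C6. C4-N2 drops to a single bond, and the triple bond C9-C6 is drawn double in the product. The product ring runs C4, N2, N3, C6, C9, which makes five atoms, and C4 ends up tetrahedral with the ester group still on it.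

Now the forecast, starting with the barrier. The forecaster reasoned that the ester group would pull electron density out of the dipole and lower its highest filled orbital. The forecaster judged the alkyne essentially unactivated, with the fluorinated ring too far away to conjugate. The forecaster concluded that the main interaction should be between the dipole's filled orbital and the alkyne's empty orbital, and that it should be weak at both ends. A poor electronic match of this kind was expected to push the barrier up.

On the two forming bonds, the forecaster reasoned that C6 should carry the larger coefficient in the alkyne's empty orbital. N3 was mistakenly thought to be the nucleophilic end of the dipole's filled orbital; in a diazo compound that end is the carbon, here C4. The forecaster expected N3-C6 to be the shorter bond at the transition state and C4-C9 to be the longer one. The forecaster reasoned that the alkyne would have to bend and the diazo linkage would have to pivot before the new bonds could form. The transition state should then be central, the forecaster concluded.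

Now the calculation, and the height of the climb. The level is ωB97M-V/def2-TZVP//B3LYP-D3(BJ)/def2-SVP in the gas phase, the energies are given in electronic energy and a barrier is counted from the complex of the two partners, unless something else is named. Across the whole step comes a reaction energy of -41.4 kcal/mol between the minima at the two ends of the path, in electronic energy at ωB97M-V/def2-TZVP//B3LYP-D3(BJ)/def2-SVP in the gas phase. For the climb itself the calculation has a barrier that comes to 25.8 kcal/mol above the complex of the two partners, in electronic energy at ωB97M-V/def2-TZVP//B3LYP-D3(BJ)/def2-SVP in the gas phase. The blind forecast of 18.5 kcal/mol for the barrier in electronic energy above the complex of the two partners at ωB97M-V/def2-TZVP//B3LYP-D3(BJ)/def2-SVP in the gas phase was 7.3 kcal/mol too low.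

On to the saddle point, which comes with a single imaginary frequency of 491i cm-1, and the path has a single stage. Of the stretching of the two forming bonds in the imaginary mode, C4-C9 makes up 58%.

Its geometry next, one forming bond at a time. The optimised structure has C4-C9 measuring 2.26 Å at the transition state. The forecast of 2.35 Å for C4-C9 was 0.09 Å too long, which counts as a hit. The partner bond in that structure is N3-C6 measuring 2.19 Å. The forecast of 2.15 Å for N3-C6 was 0.04 Å too short, which counts as a hit. For scale, the path closes with C4-C9 measuring 1.51 Å at the product end of the path and N3-C6 measuring 1.42 Å.

How far have the bonds come? By bond order is meant the Wiberg bond order in the IAO basis, by charge the IAO charge, at B3LYP-D3(BJ)/def2-SVP. The saddle point carries C4-C9 with a bond order of 0.30 at the transition state and N3-C6 with a bond order of 0.32. Among the bonds already in place, the same structure shows C4-N2 with a bond order of 1.24, C9-C6 with a bond order of 2.52 and N2-N3 with a bond order of 2.30. On C4 the path opens with a charge of -0.27 e on C4 at the reactant end of the path and reaches a charge of -0.18 e on C4 at the transition state. On C9 it opens with a charge of -0.02 e on C9 at the reactant end of the path and reaches a charge of -0.04 e on C9 at the transition state. C4-C9 stands at 30% of its change in bond order, and N3-C6 stands at 29% of its change in bond order. C4-C9 and N3-C6 are about equally far along at the transition state, with a synchronicity of 0.97 at the transition state. On average the two forming bonds stand at 29% of their change in bond order at the transition state. The blind forecast that the transition state would be central does not hold: the transition state is early.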